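`Cl[C:9]([CH:8]=[C:2]=[O:1])=[O:4].FC(F)(F)[C:6]#[CH:5]>>FC(F)(F)[c:6]1[o:4][c:9](Cl)[cH:8][c:2](=[O:1])[cH:5]1`

`C[C:9](=[O:4])[CH:8]=[C:2]=[O:1].FC(F)(F)[C:6]#[CH:5]>>C[c:9]1[o:4][c:6](C(F)(F)F)[cH:5][c:2](=[O:1])[cH:8]1`

The pair shown is made of two reactions of a single class: from left to right as drawn, a [4+2] cycloaddition of an alpha-oxoketene with an alkyne to a 4H-pyran-4-one each time.

One group separates the two reactions: the chloro member has a chloro group on C9, and the methyl member has a methyl group on that same carbon. The left-hand side of each reaction holds two molecules. One is an open chain in which C9 is double-bonded to O4 and singly bonded to C8, and C8 is the end of the ketene unit C8, C2, O1. The other is an alkyne, with C6 triple-bonded to C5, a trifluoromethyl group on C6 and a hydrogen on C5. The right-hand side of each reaction holds one molecule: a six-membered ring of O4, C9, C8, C2, C5 and C6, with O1 as a carbonyl oxygen on C2. In both members, two bonds form: O4-C6 and C2-C5. No bond between the labelled atoms is gone outright. O4-C9 drops to a single bond, C8-C2 drops to a single bond, C9-C8 rises to a double bond, and the triple bond C6-C5 becomes a double bond. The changed group stands on C9 on both sides. C9 is thus an atom whose own bonds change, and it is next to O4, one end of the new O4-C6 bond.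

The structures of reactants and products were optimised once, at B3LYP-D3(BJ)/def2-SVP, and both levels use them; neither the kind of energy nor the medium changes: each number is an electronic reaction energy in the gas phase; two reaction energies within 1.0 kcal/mol of each other are too close to call; otherwise the more negative one is named as the lower; a reaction energy is, for both members, the difference between the separate, relaxed molecules of the two sides, left-hand side subtracted from right-hand side.

At B3LYP-D3(BJ)/def2-SVP the chloro member shows a reaction energy of -52.6 kcal/mol, the methyl member one of -66.6 kcal/mol, so that the methyl member lies 14.0 kcal/mol lower.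

At ωB97M-V/def2-TZVP, -48.4 kcal/mol is computed as the reaction energy of the chloro member, -60.3 kcal/mol as that of the methyl member: a difference of 11.9 kcal/mol, and the methyl member lies lower.

The difference, the methyl member's reaction energy less the chloro member's, is itself a reaction energy: that of a formal exchange, the methyl member's reaction run forwards and the chloro member's run backwards.

From B3LYP-D3(BJ)/def2-SVP to ωB97M-V/def2-TZVP, +4.2 kcal/mol is the shift of the chloro member's reaction energy and +6.3 kcal/mol that of the methyl member's; the difference was -14.0 kcal/mol and becomes -11.9 kcal/mol: a change of 2.1 kcal/mol.

The count for this class covers 333 pairs built from 229 reactions: the median shift of a reaction energy is 6.0 kcal/mol in size, the median change of a difference 0.6 kcal/mol; eight in ten differences change by 1.4 kcal/mol or less; ranking is possible at B3LYP-D3(BJ)/def2-SVP for 217 pairs: at ωB97M-V/def2-TZVP the ranking comes out the same in 194, opposite in none, too close to call in 23; that count includes this pair.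

Given a further pair from this class, the difference at B3LYP-D3(BJ)/def2-SVP is kept as the estimate at ωB97M-V/def2-TZVP, with 1.4 kcal/mol either way covering eight cases out of ten; of the 217 ranked pairs the ranking survives in 194; the 0.6 kcal/mol of a difference compares with 6.0 kcal/mol for a reaction energy on its own: at least double; the counts compare one setting with the other and give no verdict on either level.

In this pair the difference changes by 2.1 kcal/mol, outside the rule's 1.4 kcal/mol; and the methyl member keeps the lower reaction energy from B3LYP-D3(BJ)/def2-SVP to ωB97M-V/def2-TZVP.

How often such an estimate holds was counted on some computed cases of the class; for further cases it may hold less often.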